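The forecaster saw the drawn structures and the bonds that change. It saw no number of the calculation. The step as drawn is `CC(=O)O[C:2]1=[CH:7][CH:6]=[CH:5][C@H:1]1[SiH:9](C)C>>CC(=O)O[C:2]1=[CH:1][C@H:5]([SiH:9](C)C)[CH:6]=[CH:7]1`.

The step drawn here, read from left to right, is a [1,5]-sigmatropic shift of a silyl group around a cyclopentadiene ring.

The drawn ring has five members. Going round it from the saturated carbon C1, the atoms are C2, C7, C6 and C5. C1 carries the dimethylsilyl group, and C2 carries the acetate ester group. Si9-C1 breaks and Si9-C5 forms. C1-C2 and C6-C7 rise to double bonds, while C5-C6 and C7-C2 drop to single bonds.

What could be reasoned from the structures alone? The forecaster reasoned that a large and polarizable silicon would bridge C1 and C5 comfortably. It expected silicon to be partly bound to both carbons at the transition state. It expected the five ring carbons to take on delocalized character there. The forecaster argued that the ester group on C2 should neither help nor hinder that transition state strongly. It judged that reactant and product should lie close in energy. The forecaster concluded that the transition state should be central. It guessed a length for Si9-C1 and a length for Si9-C5 at that point. It expected both to be stretched beyond a normal single bond. It guessed a figure for the barrier as well.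

How long is the breaking bond at the transition state? The calculation starts from Si9-C1 measuring 1.93 Å at the reactant end of the path. The optimised transition state has Si9-C1 measuring 2.18 Å at the transition state. The forecast of 2.35 Å for Si9-C1 is 0.17 Å longer than the calculated value.

The forming bond comes next. The optimised structure at the product end has Si9-C5 measuring 1.94 Å at the product end of the path. The transition state has Si9-C5 measuring 2.22 Å at the transition state. The forecast of 2.33 Å for Si9-C5 is 0.11 Å longer than the calculated value and counts as a hit. Placed side by side, Si9-C1 at the transition state, 2.18 Å, is shorter than Si9-C5, 2.22 Å.

How far has each bond come at that point? Bond orders are Wiberg bond orders in the IAO basis and charges are IAO charges, at B3LYP-D3(BJ)/def2-SVP. The two silicon bonds stand at an Si9-C5 bond order of 0.37 at the transition state and an Si9-C1 bond order of 0.40. Around the ring, the calculation has a C1-C2 bond order of 1.30 and a C6-C7 bond order of 1.42. Beside these stand a C5-C6 bond order of 1.38 and a C7-C2 bond order of 1.42. Si9-C5 has covered 47% of the way to its product bond order, and Si9-C1 has covered 50% of the way to its product bond order. On average the two forming and breaking bonds stand at 48% of their change in bond order, and the calculation has a synchronicity of 0.96 at the transition state. Si9-C1 and Si9-C5 are about equally far along at the transition state. The blind forecast that the transition state would be central holds: the saddle point is central.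

What does the whole path look like, beyond that one point? Along the path the bonds change in one stage, and along the path Si9-C1 and Si9-C5 change together.

What happens to the charges on the three atoms at the centre of the shift? The carbon that gives up the silicon has, at the reactant end of the path, C1 with a charge of -0.38 e at the reactant end of the path, and at the transition state, C1 with a charge of -0.27 e at the transition state. The carbon that takes up the silicon has, at the reactant end of the path, C5 with a charge of -0.17 e at the reactant end of the path, and at the transition state, C5 with a charge of -0.24 e at the transition state. The migrating atom has, at the reactant end of the path, Si9 with a charge of 0.98 e at the reactant end of the path, and at the transition state, Si9 with a charge of 1.00 e at the transition state.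

The energies remain, and the two ends of the path are the place to begin. Unless something else is named, an energy here is an electronic energy at ωB97M-V/def2-TZVP on geometries from B3LYP-D3(BJ)/def2-SVP in the gas phase, and a barrier is counted from the minimum at the reactant end of the path. For the step as a whole the calculation arrives at a reaction energy in electronic energy between the minima at the two ends of the path at ωB97M-V/def2-TZVP//B3LYP-D3(BJ)/def2-SVP in the gas phase that comes to 0.3 kcal/mol.

Does a continuum around the molecule move the barrier? Going from the gas phase to a conductor-like polarizable continuum model of acetonitrile at B3LYP-D3(BJ)/def2-SVP, in electronic energy, moves the barrier, counted from the reactant at its lowest located minimum, by 0.4 kcal/mol, which counts as about the same. Going from the gas phase to a conductor-like polarizable continuum model of toluene at B3LYP-D3(BJ)/def2-SVP, in electronic energy, moves the barrier, counted from the reactant at its lowest located minimum, by 0.2 kcal/mol, which counts as about the same.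

How high is the barrier itself, method by method? On the geometries optimised at B3LYP-D3(BJ)/def2-SVP, the saddle point's and those of the minima on both sides, the barrier in electronic energy above the minimum at the reactant end of the path in the gas phase comes to 15.4 kcal/mol at B3LYP-D3(BJ)/def2-SVP, 13.3 kcal/mol at PBE0-D3(BJ)/def2-SVP, 16.3 kcal/mol at ωB97X-D/6-311+G(d,p), 15.7 kcal/mol at ωB97X-D/def2-TZVP and 14.4 kcal/mol at ωB97M-V/def2-TZVP. The blind forecast of 15.0 kcal/mol for the barrier in electronic energy above the minimum at the reactant end of the path at ωB97M-V/def2-TZVP//B3LYP-D3(BJ)/def2-SVP in the gas phase lies 0.6 kcal/mol over the calculated value and counts as a hit.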